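The forecaster could see the structures and the bonds that change, and it could see no number from the calculation. The drawing it worked from is `COC(=O)[C@:3]12C[C@](C)(C(F)(F)F)[C@H:4]([CH:5]=[CH:9]1)[O:2][C:1]2=O>>COC(=O)[C:3]1=[CH:9][CH:5]=[CH:4][C@@](C)(C(F)(F)F)C1.O=[C:1]=[O:2]`. The step drawn here, read from left to right, is a retro-Diels-Alder loss of carbon dioxide from the bicyclic adduct of a 2-pyrone and an alkene. On the left stands a bicyclic lactone. C1 is the lactone carbonyl carbon, joined to C3 directly and to C4 through O2. C3 is a quaternary bridgehead carrying the methyl ester group. C4 is the other bridgehead, next to the carbon that bears a methyl and a trifluoromethyl group. C5 and C9 are the two alkene carbons linking C4 to C3. On the right stand carbon dioxide and a six-membered ring with two conjugated double bonds. Two bonds break, C3-C1 and C4-O2. C3-C9 and C5-C4 rise to double bonds, C9-C5 drops to a single bond, and O2-C1 rises to a double bond.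

The forecaster reasoned that the ester group on C3 would steady growing electron density or radical character there as C3-C1 lengthened. It reasoned that C1 should take up its linear shape most readily by letting this bond go first. The forecaster judged that the short, polar carbon-oxygen bond at C4 would lag. So the forecaster expected C3-C1 to be stretched past C4-O2 at the transition state. The forecaster concluded that the transition state should sit centrally on the path, since both bonds would be only moderately stretched and the ring would not yet be flat. On the energy side, the forecaster thought the driving force considerable: a diene conjugated with the ester would form, along with a very stable small molecule. The forecaster argued that breaking a carbon-carbon bond to a quaternary centre should still cost real energy. Some repulsion was expected between the departing oxygen lone pairs and the diene face in the s-cis arrangement. The forecaster guessed its barrier from these costs and that driving force.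

Then comes the calculation. Energies are given in electronic energy at ωB97M-V/def2-TZVP//B3LYP-D3(BJ)/def2-SVP in the gas phase, unless something else is named, and a barrier is counted from the reactant at its lowest located minimum. The climb comes out as a barrier in electronic energy above the reactant at its lowest located minimum at ωB97M-V/def2-TZVP//B3LYP-D3(BJ)/def2-SVP in the gas phase that comes to 36.4 kcal/mol. The blind forecast of 30.0 kcal/mol for the barrier in electronic energy above the reactant at its lowest located minimum at ωB97M-V/def2-TZVP//B3LYP-D3(BJ)/def2-SVP in the gas phase was 6.4 kcal/mol too low. The whole step carries a reaction energy of -8.8 kcal/mol in electronic energy between the separate, relaxed molecules of the two sides at ωB97M-V/def2-TZVP//B3LYP-D3(BJ)/def2-SVP in the gas phase. The saddle point has a single imaginary frequency of 544i cm-1, and the path runs in one stage. In that mode, C3-C1 makes up 69% of the stretching of the two breaking bonds in the imaginary mode, and C4-O2 makes up 31% of the stretching of the two breaking bonds in the imaginary mode.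

Next, the two bonds that break. The carbon-carbon bond has a C3-C1 distance of 1.54 Å at the reactant end of the path and a C3-C1 distance of 1.83 Å at the transition state. The forecast of 2.20 Å for C3-C1 was 0.37 Å too long. For the carbon-oxygen bond the pair is a C4-O2 distance of 1.45 Å at the reactant end of the path and a C4-O2 distance of 2.12 Å at the transition state. The forecast of 2.02 Å for C4-O2 was 0.10 Å too short, which counts as a hit.

How far has each bond come at the top of the path? The charges are IAO charges and the bond orders are of Wiberg's kind, in the IAO basis, at B3LYP-D3(BJ)/def2-SVP. On the departing unit the calculation has O2 with a charge of -0.33 e at the reactant end of the path and O2 with a charge of -0.43 e at the transition state. The bond order of C3-C1 at the transition state, 0.55, is larger than that of C4-O2, 0.29. The ring bonds show a bond order of 1.24 for C3-C9 at the transition state, a bond order of 1.42 for C5-C4 and a bond order of 1.47 for C9-C5. The carbon dioxide unit has a bond order of 1.51 for O2-C1. C3-C1 has made 40% of its change in bond order, and C4-O2 has made 67% of its change in bond order. At the transition state, C4-O2 is further along than C3-C1. The blind forecast that C3-C1 would go first and be stretched past C4-O2 does not hold. On average the two breaking bonds stand at 54% of their change in bond order at the transition state. The blind forecast that the transition state would be central holds: this is a central transition state.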